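`[CuH:4]<-1(<-[P](C)(C)C)(<-[P](C)(C)C)<-[CH2:2]=[CH:1]1CN1c2c(cc(-c3ccc(OC)cc3)cc2)C(C1=O)=O`

The organic partner is a terminal alkene held side-on on Cu4 through C1 and C2, and a hydrogen, H4, sits on the same copper: `[CuH:4]<-1(<-[P](C)(C)C)(<-[P](C)(C)C)<-[CH2:2]=[CH:1]1CN1c2c(cc(-c3ccc(OC)cc3)cc2)C(C1=O)=O>>[Cu:4](<-[P](C)(C)C)(<-[P](C)(C)C)[CH2:2][CH2:1]CN1c2c(C(=O)C1=O)cc(-c1ccc(cc1)OC)cc2`. A methylene group on C1 leads to the ring nitrogen of a fused system, in which a benzene ring shares an edge with a five-membered ring carrying two carbonyl groups, and that benzene ring bears a methoxyphenyl group. Arrows in the drawing mark ligand atoms that lend electrons to the metal, and arrows from neighbouring carbons stand for one side-on hold. At the start Cu4 carries two trimethylphosphine ligands. The drawing shows an insertion of an alkene into a copper-hydrogen bond that leaves copper on the end carbon. By the drawing, C1-H4 forms while Cu4-H4 and Cu4-C1 break. Behind both energies and geometries stands OrbMol v2, a neural network potential; it was trained to reproduce ωB97M-V/def2-TZVPD, and geometries and energies carry a correction from a small network, which learned at that level from related steps but from none that leave copper on the end carbon. No bond lengths are quoted for the end, as too few were checked.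

The drawing leaves several matters open. What settled the direction of addition? The drawing set the direction of addition, the calculation did not choose it, and the direction with Cu4 on C1 is not part of this account. Was any other part of the molecule given a chance to react, a carbonyl group for instance? No other reactive group of the molecule was tested. Was the spin state free to change along the path? All three points were treated as singlets.

Now the shape. What does H4 do on the way up? Cu4-H4 is 1.62 Å both before the step and at the saddle point. What happens to the hold of the metal on C1? Cu4-C1 moves from 2.26 Å before the step to 2.12 Å at the transition state. What happens inside the alkene unit? Before the step C1-C2 is 1.35 Å, at the transition state 1.42 Å. What length has the new bond reached? At the saddle point C1-H4 is 1.67 Å. After the step the drawing has Cu4 on C2 with both phosphines attached, and C1 is a methylene group carrying the former H4.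

Now the energies. The measure is gas-phase electronic energy, from the first minimum. The step costs a climb of 10.2 kcal/mol to the saddle point. A single initial conformer lies behind the barrier. The step ends 21.0 kcal/mol below its start. The electronic energies hold no zero-point energy, while a hydrogen moves in this step.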